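I start with what is drawn. The diene is `C[Si](C)(C)/[CH:6]=[CH:9]/[CH:5]=[CH2:4]`, and its end carbon C6 carries a trimethylsilyl group. The other end, C4, is a plain methylene carbon. The alkene is `O=[N+]([O-])[CH:1]=[CH2:2]`, with the nitro group on C1 and nothing but hydrogens on C2. The product `C[Si](C)(C)[C@@H:6]1[CH:9]=[CH:5][CH2:4][CH2:2][C@H:1]1[N+](=O)[O-]` is a six-membered ring. Two bonds form: C4-C2 forms and C6-C1 forms. C5-C9 rises to a double bond. C4-C5 drops to a single bond, C9-C6 drops to a single bond, and C2-C1 drops to a single bond. The silyl-bearing and nitro-bearing carbons end up as neighbours in the ring.

How high is the climb? The forecaster reasoned that the nitro group pulls electrons and the silyl group gives a few. It reasoned that the partners suit each other, so the barrier should lie under that of the bare parent pair. It thought the exo shape and the tight contact at the silyl-bearing carbon would add something on top. For the reaction energy, the forecaster argued that trading pi bonds for sigma bonds should release energy. It expected the lost conjugation of the diene and the two groups side by side in the product to take some of that back.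

I fix my convention now: barriers are counted from the separated molecules; unless something else is named they are given in electronic energy, in the gas phase, at ωB97M-V/def2-TZVP//B3LYP-D3(BJ)/def2-SVP. The transition state computed for this step is the exo one; the endo one lies lower in energy. On the height of the saddle point, the blind forecast of 15.0 kcal/mol for the barrier in electronic energy above the separated molecules at ωB97M-V/def2-TZVP//B3LYP-D3(BJ)/def2-SVP in the gas phase came out 0.9 kcal/mol too high, which counts as a hit. The blind forecast of -37.0 kcal/mol for the reaction energy in electronic energy between the separate, relaxed molecules of the two sides at ωB97M-V/def2-TZVP//B3LYP-D3(BJ)/def2-SVP in the gas phase came out 12.9 kcal/mol too high.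

I go on through the kinds of energy. With vibrations at rest included, I get a 16.5 kcal/mol barrier in electronic energy with zero-point energy above the separated molecules at ωB97M-V/def2-TZVP//B3LYP-D3(BJ)/def2-SVP in the gas phase. Next stands a 15.4 kcal/mol barrier in enthalpy above the separated molecules at ωB97M-V/def2-TZVP//B3LYP-D3(BJ)/def2-SVP in the gas phase. The free energy of activation is the free energy of the saddle point minus that of the starting molecules, at a stated temperature and standard state. In its plainest form the calculation finds a 30.8 kcal/mol barrier in free energy (harmonic, 1 atm) above the separated molecules at ωB97M-V/def2-TZVP//B3LYP-D3(BJ)/def2-SVP in the gas phase. With the soft vibrations and the standard state changed, I arrive at a 29.1 kcal/mol barrier in free energy (low modes after Grimme, 1 M) above the separated molecules at ωB97M-V/def2-TZVP//B3LYP-D3(BJ)/def2-SVP in the gas phase.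

Now I swap the method and keep the geometries: with the saddle point and the minima on both sides kept as optimised at B3LYP-D3(BJ)/def2-SVP, the barrier in electronic energy above the separated molecules in the gas phase comes to 4.3 kcal/mol at B3LYP-D3(BJ)/def2-SVP, 10.0 kcal/mol at B3LYP-D3(BJ)/def2-TZVP, 3.1 kcal/mol at PBE0-D3(BJ)/def2-SVP, 14.5 kcal/mol at ωB97X-D/def2-TZVP and 14.1 kcal/mol at ωB97M-V/def2-TZVP. Then the surroundings: going from the gas phase to a conductor-like polarizable continuum model of toluene at B3LYP-D3(BJ)/def2-SVP, in electronic energy, moves the barrier, counted from the separated molecules, by 0.5 kcal/mol, which counts as about the same. For the second medium, going from the gas phase to a conductor-like polarizable continuum model of acetonitrile at B3LYP-D3(BJ)/def2-SVP, in electronic energy, moves the barrier, counted from the separated molecules, by 0.6 kcal/mol, which counts as about the same.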